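In `CC[C:6]#[N+:4][CH2-:7].COc1ccc([C:9]#[CH:1])cc1>>CC[C:6]1=[N:4][CH2:7][CH:1]=[C:9]1c1ccc(OC)cc1`, the bonds to be made are C6-C9 and C7-C1, and neither reactant loses an atom. As drawn, from left to right, this step is a 1,3-dipolar cycloaddition of a nitrile ylide to an alkyne. The nitrile ylide `[CH2-:7][N+:4]#[C:6]CC` is built on a three-atom chain of C6, N4 and C7. C6 carries an ethyl group and is joined to N4 by a triple bond, and N4 bears the formal positive charge. C7 is a methylene end with two hydrogens and the formal negative charge, joined to N4 by a single bond. The alkyne `[CH:1]#[C:9]c1ccc(OC)cc1` has its triple bond between C9 and C1. C1 is the terminal carbon and carries one hydrogen, while C9 carries a benzene ring with a methoxy group in the para position. The two new bonds join the ends of the chain to the ends of the alkyne: the ethyl-bearing C6 bonds to the aryl-bearing C9, and the methylene end C7 bonds to the hydrogen-bearing C1. In the product `CC[C:6]1=[N:4][CH2:7][CH:1]=[C:9]1c1ccc(OC)cc1`, C9-C1 is a double bond, and a double bond links the atoms C6 and N4. C7 is a ring methylene bonded to N4 and C1, and the molecule carries no formal charges. The ring has five members, C6, N4, C7, C1 and C9, with nitrogen as its one heteroatom. Nothing was optimised in a solvent model: the gas-phase geometries are kept, and the energy in such a model is computed on them as they are; the barriers told here are electronic energies, all at B3LYP-D3(BJ)/def2-SVP; each barrier stands above the separated molecules. For this step a barrier of 5.2 kcal/mol in the gas phase stands beside one of 6.3 kcal/mol in a conductor-like polarizable continuum model of toluene, a shift of +1.1 kcal/mol with the change of medium. With 305 steps of this class counted, the same change of medium shifts the barrier by +1.0 kcal/mol in the median, and by +0.6 kcal/mol to +1.4 kcal/mol in eight of ten; this step is one of the counted; it lies within that span. As for a further step of this class, the barrier in the gas phase plus 1.0 kcal/mol serves as the estimate of the one in the conductor-like model of toluene, the margin being 0.4 kcal/mol, the span's greatest distance from the median; the margin takes up the spread of the shift: how near a continuum model comes to a real solvent is another matter. With this step's own numbers the rule reads 5.2 kcal/mol plus 1.0 kcal/mol, or 6.2 kcal/mol, beside 6.3 kcal/mol computed in the conductor-like model of toluene; the gap, 0.1 kcal/mol, lies inside the margin; had nothing been added, 1.1 kcal/mol would lie between the two.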